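The question is how high the barrier of the step between the two molecules below is, and how far that number differs from one level of theory to another.

The first reactant, `O=C1CC[N+:2](=[CH2:3])[N-:7]1`, is a five-membered ring of two nitrogens, two methylene carbons and one carbonyl carbon. N7 carries the negative charge and is bonded to the carbonyl carbon. N2 carries the positive charge and holds the methylene end C3 by a double bond. In the second reactant, `CC(C)OC[C:9]#[CH:5]`, C5 is the terminal alkyne carbon with its hydrogen, and C9 carries a methylene group bound to the oxygen of an isopropoxy group.

The step as drawn is `O=C1CC[N+:2](=[CH2:3])[N-:7]1.CC(C)OC[C:9]#[CH:5]>>CC(C)OC[C:9]1=[CH:5][N:7]2C(=O)CC[N:2]2[CH2:3]1`. Two bonds must form: C3-C9 and N7-C5. C3-N2 drops to a single bond. C9-C5 is drawn as a triple bond on the left and as a double bond on the right. In the product a new five-membered ring stands beside the old one, and the two rings share the nitrogen-nitrogen bond.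

The step drawn here, read from left to right, is a 1,3-dipolar cycloaddition of an azomethine imine to an alkyne.

The saddle point and the minima on both sides were optimised at B3LYP-D3(BJ)/def2-SVP, and every other level below is a single point on those geometries. What barrier and what reaction energy belong to the geometry's own level, and what do the other levels give for the same structures?

Energies are given in electronic energy at B3LYP-D3(BJ)/def2-SVP in the gas phase and a barrier is counted from the separated molecules, unless something else is named. The calculation gives a 3.3 kcal/mol barrier at B3LYP-D3(BJ)/def2-SVP in the gas phase, in electronic energy, above the separated molecules. For the whole step it finds a reaction energy of -63.2 kcal/mol at B3LYP-D3(BJ)/def2-SVP in the gas phase, in electronic energy, between the separate, relaxed molecules of the two sides.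

Now one basis set after another, and then one functional after another. What does the first of the other basis sets give? On those geometries it yields a 2.6 kcal/mol barrier at B3LYP-D3(BJ)/6-31G(d)//B3LYP-D3(BJ)/def2-SVP in the gas phase, in electronic energy, above the separated molecules. The step as a whole comes out with a reaction energy of -62.4 kcal/mol at B3LYP-D3(BJ)/6-31G(d)//B3LYP-D3(BJ)/def2-SVP in the gas phase, in electronic energy, between the separate, relaxed molecules of the two sides. Set against B3LYP-D3(BJ)/def2-SVP, B3LYP-D3(BJ)/6-31G(d)//B3LYP-D3(BJ)/def2-SVP moves the barrier, counted from the separated molecules, by 0.7 kcal/mol: the two values count as about the same; both barriers are in electronic energy in the gas phase.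

And the second basis set? On those geometries it yields an 8.1 kcal/mol barrier at B3LYP-D3(BJ)/def2-TZVP//B3LYP-D3(BJ)/def2-SVP in the gas phase, in electronic energy, above the separated molecules. For the whole step there is a reaction energy of -53.7 kcal/mol at B3LYP-D3(BJ)/def2-TZVP//B3LYP-D3(BJ)/def2-SVP in the gas phase, in electronic energy, between the separate, relaxed molecules of the two sides. Set against B3LYP-D3(BJ)/def2-SVP, B3LYP-D3(BJ)/def2-TZVP//B3LYP-D3(BJ)/def2-SVP raises the barrier, counted from the separated molecules, by 4.8 kcal/mol; both barriers are in electronic energy in the gas phase.

Two other functionals remain, each with its own basis set. What does the first of them give for the same structures? On those geometries it yields a 4.6 kcal/mol barrier at M06-2X/6-31G(d)//B3LYP-D3(BJ)/def2-SVP in the gas phase, in electronic energy, above the separated molecules. The step as a whole comes out with a reaction energy of -64.5 kcal/mol at M06-2X/6-31G(d)//B3LYP-D3(BJ)/def2-SVP in the gas phase, in electronic energy, between the separate, relaxed molecules of the two sides. Set against B3LYP-D3(BJ)/def2-SVP, M06-2X/6-31G(d)//B3LYP-D3(BJ)/def2-SVP raises the barrier, counted from the separated molecules, by 1.3 kcal/mol; both barriers are in electronic energy in the gas phase.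

What remains is the last level. On those geometries it yields a 5.1 kcal/mol barrier at ωB97X-D/def2-SVP//B3LYP-D3(BJ)/def2-SVP in the gas phase, in electronic energy, above the separated molecules. For the whole step there is a reaction energy of -70.1 kcal/mol at ωB97X-D/def2-SVP//B3LYP-D3(BJ)/def2-SVP in the gas phase, in electronic energy, between the separate, relaxed molecules of the two sides. Set against B3LYP-D3(BJ)/def2-SVP, ωB97X-D/def2-SVP//B3LYP-D3(BJ)/def2-SVP raises the barrier, counted from the separated molecules, by 1.8 kcal/mol; both barriers are in electronic energy in the gas phase.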